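Question: for the step `C1CC1[C@@H:9]([CH:7]=[CH2:1])[S:5][C:2]#[N:6]>>C1CC1/[CH:9]=[CH:7]\[CH2:1][N:6]=[C:2]=[S:5]`, how high is the barrier, how long are N6-C1 and S5-C9 at the transition state, and where on the path does that transition state stand?

As drawn, from left to right, this step is a [3,3]-sigmatropic rearrangement of an allylic cyanate or thiocyanate to an isocyanate or isothiocyanate.

The forecaster could see the structures, the bonds that change, the level, the medium and what was asked; it could see no number of the calculation. In the reactant, C9 carries S5, the cyclopropyl ring and the alkene carbon C7, and C7 is double-bonded to the terminal carbon C1. S5 bears the cyano group, with C2 bonded to N6 by a triple bond. In the product, N6 stands on C1, C9-C7 is the alkene, and N6, C2 and S5 make up the isothiocyanate group. Read off the drawing, the sulfur end of the thiocyanate group leaves C9 and the nitrogen end reaches C1. So N6-C1 forms and S5-C9 breaks, while C7-C1 drops to a single bond, C9-C7 rises to a double bond and C2-S5 rises to a double bond. N6-C2 goes from a triple to a double bond. The six atoms C1, C7, C9, S5, C2 and N6 form the ring of the transition state.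

The forecaster reasoned that the cyclopropyl ring on C9 would act as a strong donor toward a developing positive centre. Loosening of S5-C9 should be eased by that donation, and the new alkene should enjoy conjugation with the ring. The forecaster inferred that cleavage at C9 should be the more advanced half, and that N6-C1 should form at a fairly long distance. The forecaster argued that sulfur was large and its bonds long, so S5-C9 should be clearly stretched while still interacting. The forecaster pictured N6-C1 as a contact between a linear nitrile nitrogen and an unactivated terminal carbon, and it guessed a length from that picture. The barrier should be eased by the weak carbon-sulfur bond, by the favourable product and by the cyclopropyl donor at C9. The forecaster judged that bond breaking would be somewhat ahead of bond making. It concluded that the intact ring and the only moderately more stable product would leave the transition state central.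

Now the computed structures: two distances come first, then the energies, then the bond orders. The saddle point has a single imaginary frequency of 233i cm-1, and the path has a single stage. N6-C1 makes up 72% of the stretching of the two forming and breaking bonds in the imaginary mode, and S5-C9 makes up 28% of the stretching of the two forming and breaking bonds in the imaginary mode.

On the breaking side, the optimised reactant has S5-C9 at 1.89 Å at the reactant end of the path. Next comes S5-C9 at 2.70 Å at the transition state. The forecast of 2.50 Å for S5-C9 is 0.20 Å shorter than the calculated value.

On the forming side, the path arrives at N6-C1 at 1.44 Å at the product end of the path. Against that stands N6-C1 at 2.22 Å at the transition state. The forecast of 2.25 Å for N6-C1 is 0.03 Å longer than the calculated value and counts as a hit.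

The energies come next. Unless something else is named, an energy here is an electronic energy at ωB97M-V/def2-TZVP on geometries from B3LYP-D3(BJ)/def2-SVP in the gas phase and a barrier is counted from the minimum at the reactant end of the path. Across the whole step the calculation gives a -4.3 kcal/mol reaction energy in electronic energy between the minima at the two ends of the path at ωB97M-V/def2-TZVP//B3LYP-D3(BJ)/def2-SVP in the gas phase. The climb comes out as a 25.4 kcal/mol barrier in electronic energy above the minimum at the reactant end of the path at ωB97M-V/def2-TZVP//B3LYP-D3(BJ)/def2-SVP in the gas phase. The blind forecast of 23.0 kcal/mol for the barrier in electronic energy above the minimum at the reactant end of the path at ωB97M-V/def2-TZVP//B3LYP-D3(BJ)/def2-SVP in the gas phase lies 2.4 kcal/mol under the calculated value.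

How far has each bond come at the transition state? Bond orders are Wiberg bond orders in the IAO basis and charges are IAO charges, at B3LYP-D3(BJ)/def2-SVP. The two bonds that form and break carry an N6-C1 bond order of 0.26 at the transition state and an S5-C9 bond order of 0.26. Among the other ring bonds stand a C2-S5 bond order of 1.50, a C9-C7 bond order of 1.45 and a C7-C1 bond order of 1.49. The cyano link stands at an N6-C2 bond order of 2.43. Sulfur has 0.21 e on S5 at the reactant end of the path and then -0.05 e on S5 at the transition state. Nitrogen has -0.24 e on N6 at the reactant end of the path and then -0.31 e on N6 at the transition state.

In terms of progress, N6-C1 stands at 26% of its change in bond order, and S5-C9 stands at 71% of its change in bond order. At the transition state, N6-C1 is less advanced than S5-C9. The step has a synchronicity of 0.54 at the transition state. On average the two forming and breaking bonds stand at 48% of their change in bond order at the transition state. The blind forecast that the transition state would be central holds: this is a central transition state.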